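Student: When `COC(=O)[C:9]#[N+:3][S-:2]` adds to `[CH:1]#[CH:6]`, how much does the barrier depend on the level of theory?

Tutor: Start with the bonds. Two have to be made, C9-C1 and S2-C6, and they close the five-membered ring of `COC(=O)[c:9]1[cH:1][cH:6][s:2][n:3]1`, which runs through C9, N3, S2, C6 and C1. Nothing breaks outright. C9-N3 and C1-C6 are drawn as triple bonds in the reactants and as ring bonds in the product, and the ester group stays on C9.

The saddle point and the minima on both sides were optimised at B3LYP-D3(BJ)/def2-SVP in gas phase. Every other level here is a single-point energy on those structures. Two questions are open. How high is the saddle point at the geometry's own level? And what number does each other level give?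

Energies are given in electronic energy at B3LYP-D3(BJ)/def2-SVP in the gas phase, unless something else is named, and a barrier is counted from the separated molecules. For the step as optimised, the calculation gives a barrier of 2.7 kcal/mol in electronic energy above the separated molecules at B3LYP-D3(BJ)/def2-SVP in the gas phase. The balance of the whole step is a reaction energy of -88.5 kcal/mol in electronic energy between the separate, relaxed molecules of the two sides at B3LYP-D3(BJ)/def2-SVP in the gas phase.

Now hold the basis set and change the functional, which leads to B3LYP/def2-SVP. Here the calculation has a barrier of 7.9 kcal/mol in electronic energy above the separated molecules at B3LYP/def2-SVP//B3LYP-D3(BJ)/def2-SVP in the gas phase. For the whole step there is a reaction energy of -83.1 kcal/mol in electronic energy between the separate, relaxed molecules of the two sides at B3LYP/def2-SVP//B3LYP-D3(BJ)/def2-SVP in the gas phase. In electronic energy in the gas phase, the change from B3LYP-D3(BJ)/def2-SVP to B3LYP/def2-SVP//B3LYP-D3(BJ)/def2-SVP raises the barrier, counted from the separated molecules, by 5.2 kcal/mol.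

Next, hold the functional and change the basis set, which brings in two levels. Take B3LYP-D3(BJ)/6-31G(d) to begin with. It yields a barrier of 2.4 kcal/mol in electronic energy above the separated molecules at B3LYP-D3(BJ)/6-31G(d)//B3LYP-D3(BJ)/def2-SVP in the gas phase. The step as a whole comes to a reaction energy of -90.8 kcal/mol in electronic energy between the separate, relaxed molecules of the two sides at B3LYP-D3(BJ)/6-31G(d)//B3LYP-D3(BJ)/def2-SVP in the gas phase. In electronic energy in the gas phase, the change from B3LYP-D3(BJ)/def2-SVP to B3LYP-D3(BJ)/6-31G(d)//B3LYP-D3(BJ)/def2-SVP moves the barrier, counted from the separated molecules, by 0.3 kcal/mol, which counts as about the same.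

The second basis set comes next. The saddle point now stands at a barrier of 5.1 kcal/mol in electronic energy above the separated molecules at B3LYP-D3(BJ)/def2-TZVP//B3LYP-D3(BJ)/def2-SVP in the gas phase. The whole step comes out as a reaction energy of -86.5 kcal/mol in electronic energy between the separate, relaxed molecules of the two sides at B3LYP-D3(BJ)/def2-TZVP//B3LYP-D3(BJ)/def2-SVP in the gas phase. In electronic energy in the gas phase, the change from B3LYP-D3(BJ)/def2-SVP to B3LYP-D3(BJ)/def2-TZVP//B3LYP-D3(BJ)/def2-SVP raises the barrier, counted from the separated molecules, by 2.4 kcal/mol.

The remaining level changes functional and basis set at once. The calculation arrives at a barrier of 8.2 kcal/mol in electronic energy above the separated molecules at ωB97X-D/6-311+G(d,p)//B3LYP-D3(BJ)/def2-SVP in the gas phase. For the whole step it has a reaction energy of -91.4 kcal/mol in electronic energy between the separate, relaxed molecules of the two sides at ωB97X-D/6-311+G(d,p)//B3LYP-D3(BJ)/def2-SVP in the gas phase. In electronic energy in the gas phase, the change from B3LYP-D3(BJ)/def2-SVP to ωB97X-D/6-311+G(d,p)//B3LYP-D3(BJ)/def2-SVP raises the barrier, counted from the separated molecules, by 5.5 kcal/mol.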